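In `COC/[CH:7]=[CH:2]\[O:4][CH2:5][CH:6]=[CH2:9]` the atom O4 links two unsaturated fragments. On one side it is bonded to C2, which is doubly bonded to C7, and C7 carries a methoxymethyl group. On the other side it is bonded to the methylene carbon C5, which is joined to C6, and C6 is doubly bonded to the terminal methylene carbon C9. The chain C7, C2, O4, C5, C6, C9 thus holds two double bonds separated by three single bonds, and its two ends are both alkene carbons. In the product `COC[C@H:7]([CH2:9][CH:6]=[CH2:5])[CH:2]=[O:4]` these ends are joined. C7-C9 forms and O4-C5 breaks. C2-O4 rises to a double bond, giving the aldehyde group, and C5-C6 rises to a double bond, giving a new terminal alkene. C7-C2 drops to a single bond, and C6-C9 drops to a single bond. C7 becomes a stereocentre that bears the methoxymethyl group, the aldehyde carbon C2 and the allyl group. At the saddle point the reacting atoms form a ring of six atoms, in the boat shape. The saddle point and the minima on both sides of it were optimised at B3LYP-D3(BJ)/def2-SVP in the gas phase; each other level enters as a single point on those structures. How high is the barrier of this step, and what does each level make of it? What does each level give for the reaction energy? For the energies that follow, barriers are counted from the reactant at its lowest located minimum; unless something else is named they are given in electronic energy, in the gas phase, at B3LYP-D3(BJ)/def2-SVP. For the step as optimised, the calculation finds a barrier in electronic energy above the reactant at its lowest located minimum at B3LYP-D3(BJ)/def2-SVP in the gas phase that comes to 28.4 kcal/mol. The single points with the second level yield a barrier in electronic energy above the reactant at its lowest located minimum at M06-2X/6-311+G(d,p)//B3LYP-D3(BJ)/def2-SVP in the gas phase that comes to 36.0 kcal/mol. With the third level the result is a barrier in electronic energy above the reactant at its lowest located minimum at PBE0-D3(BJ)/def2-TZVP//B3LYP-D3(BJ)/def2-SVP in the gas phase that comes to 32.4 kcal/mol.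

The reaction energies come next, in the same order of levels. The exchange of the enol ether for the aldehyde has a reaction energy in electronic energy between the separate, relaxed molecules of the two sides at B3LYP-D3(BJ)/def2-SVP in the gas phase that comes to -19.5 kcal/mol. The second level gives a reaction energy in electronic energy between the separate, relaxed molecules of the two sides at M06-2X/6-311+G(d,p)//B3LYP-D3(BJ)/def2-SVP in the gas phase that comes to -19.2 kcal/mol. The third level gives a reaction energy in electronic energy between the separate, relaxed molecules of the two sides at PBE0-D3(BJ)/def2-TZVP//B3LYP-D3(BJ)/def2-SVP in the gas phase that comes to -19.1 kcal/mol.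

How far does each barrier stand from that of the geometry's own level? For the second level, going from B3LYP-D3(BJ)/def2-SVP to M06-2X/6-311+G(d,p)//B3LYP-D3(BJ)/def2-SVP, in electronic energy in the gas phase, raises the barrier, counted from the reactant at its lowest located minimum, by 7.6 kcal/mol. For the third level, going from B3LYP-D3(BJ)/def2-SVP to PBE0-D3(BJ)/def2-TZVP//B3LYP-D3(BJ)/def2-SVP, in electronic energy in the gas phase, raises the barrier, counted from the reactant at its lowest located minimum, by 3.9 kcal/mol.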